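`[Pd+:6](<-[OH:5][B-:1]1(OCCO1)[c:3]1ccc(cc1)F)(<-[P:2](c1ccccc1)(c1ccccc1)c1ccccc1)[c:4]1csc2c1NC(=NS2(=O)=O)NC1(C)CC1`

Two aryl groups meet in this step. The fluorophenyl ring hangs on B1 through C3, and the thiophene ring sits on Pd6 through C4. That thiophene is fused to a sulfonyl ring, and the sulfonyl ring carries a methylcyclopropylamino group.

`[Pd+:6](<-[OH:5][B-:1]1(OCCO1)[c:3]1ccc(cc1)F)(<-[P:2](c1ccccc1)(c1ccccc1)c1ccccc1)[c:4]1csc2c1NC(=NS2(=O)=O)NC1(C)CC1>>[Pd:6]([c:4]1c2NC(=NS(c2sc1)(=O)=O)NC1(C)CC1)([c:3]1ccc(F)cc1)(<-[OH:5][B:1]1OCCO1)<-[P:2](c1ccccc1)(c1ccccc1)c1ccccc1`

The change drawn is a transmetalation from a bound boronate. I read the metal first: Pd6 carries C4, P2 and O5. P2 belongs to triphenylphosphine. Then I read boron: B1 carries C3, O5 and the two oxygens of its ring. O5 is the link between boron and the metal. At the start C3 is bound to B1 and already reaches the fourth site on Pd6. Pd6-C3 forms and C3-B1 breaks. OrbMol v2 (a neural network potential) supplied the energies and geometries. I set down the blind forecast here.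

The forecaster, who saw only the drawing, began with the charges: anionic boron pushed electron density into the B1-C3 bond, and cationic palladium stood ready to accept it. C3 already leaned into the open site opposite P2, so the forecaster treated the step as a sliding of C3 from B1 to Pd6, with the ring tilting and B1 flattening. The strained ring through Pd6, O5, B1 and C3 and the para fluorine both counted against the step, but the opposite charges and the geometric cost already paid suggested a modest barrier. The forecaster judged the end state favourable because the charge separation collapsed, leaving a neutral trigonal boron and a neutral diaryl palladium. C3 opposite the strongly donating P2 and a weaker hold on O5 counted as the penalties. An exothermic step suggested a somewhat early saddle point, although the forecaster thought the cyclic geometry kept both contacts long.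

Now I turn to the calculation. Gas-phase electronic energy is meant, counted from the starting minimum. The path crosses a 10.6 kcal/mol barrier. The path started from one initial conformer. For the barrier the guess was 10.0 kcal/mol, 0.6 kcal/mol too low. The second minimum sits 2.5 kcal/mol below the first, which leaves a barrier of 13.1 kcal/mol for the way back. The guess for end minus start, -16.0 kcal/mol, turned out 13.5 kcal/mol too low.

I follow the forming bond next. Pd6-C3 is 2.31 Å in the first minimum, 2.13 Å at the saddle and 2.03 Å in the second minimum. For the forming bond at the transition state the guess stood at 2.23 Å, 0.10 Å too long. Then I take the bond C3 leaves. C3-B1 goes from 1.64 Å in the first minimum to 1.98 Å at the transition state. On the breaking bond at the saddle point the forecaster gave 1.88 Å, which is 0.10 Å too short. The potential was trained to match ωB97M-V in def2-TZVPD. Now I check the link through oxygen. In the first minimum B1-O5 is 1.56 Å, at the transition state 1.46 Å, in the second minimum 1.39 Å. Pd6-O5 is 2.12 Å in the first minimum and 2.16 Å at the saddle point. What happens to the shape at boron? The sum of the three oxygen-boron-oxygen angles at B1 moves from 325° through 341° at the saddle to 360°. I look around the metal last. At the transition state C3 stands opposite P2, and O5 opposite C4. At the saddle point Pd6-C4 stands at 1.98 Å; it is 1.97 Å in the first minimum and 1.98 Å in the second minimum. The angle C4-Pd6-O5 runs from 174° through 171° at the saddle to 174°. The other steps of the cycle were not calculated.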